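What the forecaster could see in this case was limited to the structures, the bonds that change, the level, the medium and the question asked; every number of the calculation stayed hidden from it. The step as drawn is `COC[c:8]1[n:4][n:3](C)[c:6](=O)[o:5]1>>COC[C:8]#[N+:4][N-:3]C.O=[C:6]=[O:5]`. As drawn, from left to right, this step is a loss of carbon dioxide from a 1,3,4-oxadiazol-2(3H)-one to a nitrile imine.

Five atoms make up the ring of the reactant: C8, N4, N3, C6 and O5. C8 bears the methoxymethyl group, N3 bears a methyl group, and C6 bears a carbonyl oxygen outside the ring. Two ring bonds break as drawn, C8-O5 and N3-C6, and the atoms divide into two molecules. Carbon dioxide holds C6, O5 and the carbonyl oxygen, while the nitrile imine holds C8, N4 and N3, with a triple bond drawn between C8 and N4.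

The forecaster reasoned that two stable pi systems would drive the step, the cumulated double bonds of carbon dioxide and the triple bond between C8 and N4. It reasoned that the loss of two sigma bonds would oppose them. The methoxymethyl group and the methyl group were expected to do little electronically. The forecaster judged the nitrile imine to be a high-energy dipole, and it concluded that the step would be strongly endothermic. The forecaster inferred its figure for the barrier from that reaction energy. Turning to geometry, the forecaster reasoned that the emerging triple bond to N4 would assist the cleavage of C8-O5. It expected the amide-like N3-C6 bond to lag somewhat. Both bonds should be stretched past their normal lengths at the saddle point, but neither should yet be broken. The forecaster pictured the transition state as central.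

The energy of the step comes next, beginning with the two sides. Energies are given in electronic energy at PBE0-D3(BJ)/def2-TZVP//B3LYP-D3(BJ)/def2-SVP in the gas phase, unless something else is named, and a barrier is counted from the reactant at its lowest located minimum. For the overall change, the calculation arrives at a reaction energy in electronic energy between the separate, relaxed molecules of the two sides at PBE0-D3(BJ)/def2-TZVP//B3LYP-D3(BJ)/def2-SVP in the gas phase that comes to 49.5 kcal/mol. Between the two sides stands a barrier of 57.9 kcal/mol in electronic energy above the reactant at its lowest located minimum at PBE0-D3(BJ)/def2-TZVP//B3LYP-D3(BJ)/def2-SVP in the gas phase. The blind forecast of 39.0 kcal/mol for the barrier in electronic energy above the reactant at its lowest located minimum at PBE0-D3(BJ)/def2-TZVP//B3LYP-D3(BJ)/def2-SVP in the gas phase lies 18.9 kcal/mol under the calculated value.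

The geometry of the saddle point is the next question, and it starts from where the two ring bonds stand in the reactant. The optimised ring has C8-O5 measuring 1.36 Å at the reactant end of the path and N3-C6 measuring 1.37 Å. The optimised transition state has C8-O5 measuring 2.47 Å at the transition state. The forecast of 2.05 Å for C8-O5 is 0.42 Å shorter than the calculated value. The other breaking bond appears with N3-C6 measuring 1.66 Å. The forecast of 1.85 Å for N3-C6 is 0.19 Å longer than the calculated value.

Bond orders and charges give a second view of the same structure. The bond orders are of Wiberg's kind, in the IAO basis and the charges are IAO charges, at B3LYP-D3(BJ)/def2-SVP. The transition state carries a bond order of 0.11 for C8-O5 at the transition state and a bond order of 0.61 for N3-C6. Elsewhere in the ring stand a bond order of 2.21 for C8-N4, a bond order of 1.58 for C6-O5 and a bond order of 1.32 for N4-N3. The charge at the ring oxygen runs from a charge of -0.31 e on O5 at the reactant end of the path to a charge of -0.53 e on O5 at the transition state.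

What remains is the course of the path and the position of its saddle point. In the calculation, the path has a single stage. As for the sequence, along the path C8-O5 changes before N3-C6. How far has each breaking bond come? C8-O5 has made 89% of its change in bond order at the transition state, and N3-C6 has made 48% of its change in bond order. On average the two breaking bonds stand at 69% of their change in bond order. The blind forecast that the transition state would be central does not hold: the saddle point is late.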